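The first thought on seeing this step goes to the benzene ring of the reactant: `O(C)c1c(O[C@@H]([C@@H](O)[c:9]2[cH:2]c(OC)c(OC)[c:6]([cH:3]2)[O:10][C:5]([CH:8]=[CH2:4])(C)C)C)ccc(/C=C/C)c1>>[C:9]1(=[CH:2]C(=C([C:6](=[O:10])[C@@H:3]1[CH2:4][CH:8]=[C:5](C)C)OC)OC)[C@@H]([C@@H](C)Oc1ccc(/C=C/C)cc1OC)O`. The change drawn is a Claisen rearrangement of an allyl aryl ether. The forecaster reasoned that the step would pay for the loss of that ring in its barrier, with no later tautomerization to recover it.

In the reactant, O10 joins the ring carbon C6 to C5, a tertiary carbon that bears two methyl groups and a vinyl group made of C8 and C4. C3 is a ring carbon that bears hydrogen, and it is bonded to C6 and to C9, which carries the side chain with the hydroxyl group. C4-C3 forms and C5-O10 breaks. In the product, O10-C6 turns into a double bond, C8-C5 rises to a double bond, C4-C8 becomes single, and C3 is a saturated ring carbon.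

The two methyl groups on C5 should weaken the breaking carbon-oxygen bond. They should also stabilise a developing positive, allyl-like character at that carbon. The alkoxy donors on the ring should support a phenoxy-like character at the saddle point. The forecaster concluded that these effects would bring the barrier below that of a simple allyl aryl ether. The forecaster judged that the same substitution would make the transition state more dissociative. The tertiary carbon should stretch C5-O10 beyond its length in the parent system. The forecaster expected C4-C3 to remain long because the terminal vinyl carbon would engage C3 only weakly.

Gas-phase electronic energy is meant, measured from the path's first minimum. The source of both energies and geometries is a neural network potential named OrbMol v2. The step faces a 34.3 kcal/mol barrier. The blind guess of 30.5 kcal/mol for the barrier proved 3.8 kcal/mol too low. For the step as a whole, the computation finds a reaction energy that comes to 6.4 kcal/mol from start to end of the path. The path began from one initial conformer.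

Wiberg bond orders come from GFN2-xTB. The carbonyl side shows a bond order of 1.43 for O10-C6 in the transition structure. The allyl unit has a bond order of 1.40 for C8-C5 and a bond order of 1.49 for C4-C8. The ring carries a bond order of 1.18 for C6-C3, a bond order of 1.27 for C3-C9 and a bond order of 1.52 for C9-C2. The two bonds drawn as forming and breaking show a bond order of 0.32 for C4-C3 and a bond order of 0.26 for C5-O10.

In the reactant, the breaking bond appears as C5-O10 at 1.46 Å at the path's start, and the computed saddle point has C5-O10 measuring 2.14 Å at the saddle point. The forecast of 2.28 Å for C5-O10 lay 0.14 Å too long. On the forming side, the product has C4-C3 of length 1.57 Å at the product end of the path, and the saddle point has a C4-C3 distance of 2.19 Å in the transition state. The forecast of 2.48 Å for C4-C3 turned out 0.29 Å too long. The potential aims to copy ωB97M-V in def2-TZVPD. To match DFT on like steps, the energy of the saddle point was lowered by three tenths of a kcal/mol.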